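How much does the barrier of this step depend on the kind of calculation, and what do I allow for on the next step of its sort: `C#C[CH-:1][NH+:9]=[CH2:3].C[CH3:6]>>C#C[CH2:1][NH:9][CH2:3][CH2:6]C`?

C1-H6 and C3-C6 have to be made, and C6-H6 has to be broken. A carbon-carbon bond forms, a carbon-hydrogen bond forms, a carbon-hydrogen bond breaks and a carbon-nitrogen double bond becomes a single bond: this step and the other members of its class, steps that start from two molecules, taken from a public data set and computed anew, share this pattern of bonds. For the class it counts which bonds change and which of them share an atom, nothing else in the molecules; no member has more than 9 non-hydrogen atoms.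

Start with the first molecule, `C#C[CH-:1][NH+:9]=[CH2:3]`, an open chain of five heavy atoms. An ethynyl group stands on C1, which bears one hydrogen and the formal negative charge. C1 is bonded to N9, which bears one hydrogen and the formal positive charge. N9 is joined by a double bond to C3, a methylene end, and the molecule carries no net charge. The second molecule is ethane, `C[CH3:6]`. C6 is one of its two methyl carbons, and H6 is one of the three hydrogens on C6. In the same step, H6 passes from C6 to C1, C6 joins C3, and C3-N9 drops to a single bond. The product, `C#C[CH2:1][NH:9][CH2:3][CH2:6]C`, has no formal charge on any atom: C1 now bears two hydrogens, the former H6 among them, and N9 now bears a propyl group, its chain running from C3 through C6.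

Both barriers are electronic energies in the gas phase, counted from the separated molecules, on geometries from B3LYP-D3(BJ)/def2-SVP. This step's barrier reads 41.7 kcal/mol at B3LYP-D3(BJ)/def2-SVP and 42.0 kcal/mol at ωB97M-V/def2-TZVP, a move by +0.3 kcal/mol. In its class, 54 steps computed alike, the same change comes to +3.3 kcal/mol in the median and to between +0.2 kcal/mol and +5.4 kcal/mol in eight of ten: this step lies inside that span. For a next step of this class computed alike, add the class's median to its barrier at B3LYP-D3(BJ)/def2-SVP and allow 3.1 kcal/mol either way for the barrier at ωB97M-V/def2-TZVP: it held in eight of ten or more of these steps. Taken as it is, this step's barrier at B3LYP-D3(BJ)/def2-SVP misses the one at ωB97M-V/def2-TZVP by 0.3 kcal/mol; the sum with the median, 45.0 kcal/mol, is 3.0 kcal/mol off, within the allowance; for this one step adding the median widens the miss. This step belongs to the 54 steps counted.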